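Start with the drawing, and read it with me. Here are the cyclic nitrone `[O-][N+]1=CCCC1` and the alkyne `C#CCC#N`, and here is the whole reaction with its atoms labelled: `C1C[N+:2]([O-:1])=[CH:8]C1.N#CC[C:5]#[CH:3]>>N#CC[C:5]1=[CH:3][O:1][N:2]2CCC[C@@H:8]21`. What sits on the reacting atoms? On the nitrone, O1 and C8 are the two ends, with N2 between them, and C8 belongs to the five-membered ring. On the alkyne, C3 is the terminal carbon and carries a hydrogen. C5 carries the group that we are going to change. In the cyanomethyl member that group is a methylene bearing a cyano group. In the other partner, `[CH:3]#[C:5]c1ncco1`, an oxazol-2-yl ring is joined directly to C5.

Two bonds form, C8-C5 and O1-C3. C8-N2 drops to a single bond, and the triple bond between C5 and C3 is drawn double in the product. You can see that the change sits right on an atom that gains a bond.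

What should the swap do? The forecaster reasoned that the cyanomethyl group could not conjugate with the triple bond and would leave the alkyne essentially unactivated. The oxazol-2-yl ring was expected to conjugate with the triple bond and to act as an electron-poor, withdrawing group. That should lower the empty orbital of the alkyne and strengthen its interaction with the nitrone. The forecaster judged that conjugation would stabilize the alkyne somewhat and that this would eat into the gain. The forecaster concluded that the oxazol-2-yl member would have the lower barrier and guessed a figure for the gap.

For the energies, energies are given in electronic energy at ωB97M-V/def2-TZVP//B3LYP-D3(BJ)/def2-SVP in the gas phase and a barrier is counted from the separated molecules, unless something else is named. On the direction of the effect, the blind forecast that the oxazol-2-yl member would have the lower barrier holds: the barrier in electronic energy above the separated molecules at ωB97M-V/def2-TZVP//B3LYP-D3(BJ)/def2-SVP in the gas phase for the cyanomethyl member, 11.0 kcal/mol, is higher than that for the oxazol-2-yl member, 6.5 kcal/mol. The blind forecast of 2.0 kcal/mol for the gap by which the oxazol-2-yl member would lie below the other, both barriers taken in electronic energy above the separated molecules at ωB97M-V/def2-TZVP//B3LYP-D3(BJ)/def2-SVP in the gas phase, came out 2.5 kcal/mol too small. Read from one member to the other, the barrier in electronic energy above the separated molecules at ωB97M-V/def2-TZVP//B3LYP-D3(BJ)/def2-SVP in the gas phase of the oxazol-2-yl member lies 4.5 kcal/mol below that of the cyanomethyl member.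

Now look at each transition state, bond by bond. By bond order is meant the Wiberg bond order in the IAO basis, at B3LYP-D3(BJ)/def2-SVP. The group we changed sits on C5. The bond to ask about now is C8-C5. How far has it come? C8-C5 has covered 32% of the way to its product bond order at the transition state of the cyanomethyl member, and C8-C5 has covered 27% of the way to its product bond order at the transition state of the oxazol-2-yl member. At the transition state of the cyanomethyl member, C8-C5 and O1-C3 are about equally far along.

Then take O1-C3, the other forming bond: how do the two members compare? The two members are about the same in the mean share of their change in bond order that the two forming bonds have made and the share of its change in bond order that O1-C3 has made, all at the transition state. And how evenly do the bonds change? The synchronicity at the transition state of the oxazol-2-yl member, 0.89, is smaller than that at the transition state of the cyanomethyl member, 0.99. Where on the path do these saddle points sit? The transition state is early in both members.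

Where does the step end? The reaction energy in electronic energy between the separate, relaxed molecules of the two sides at ωB97M-V/def2-TZVP//B3LYP-D3(BJ)/def2-SVP in the gas phase for the cyanomethyl member, -52.4 kcal/mol, is higher than that for the oxazol-2-yl member, -57.3 kcal/mol. You can also read the effect beside the geometry's own numbers: the barrier in electronic energy above the separated molecules at B3LYP-D3(BJ)/def2-SVP in the gas phase for the cyanomethyl member, 5.9 kcal/mol, is higher than that for the oxazol-2-yl member, 1.5 kcal/mol.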